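You have two molecules on the board, `N/C=C/[CH:9](O)[OH:2]` and `CCC(N)(N)[CH:9](O)[OH:2]`. Look at C9 in each: it carries H9, a hydroxyl group, and O2 with its H2. Both are asked to do the same thing: H2-H9 forms, C9-H9 breaks, O2-H2 breaks and C9-O2 rises to a double bond, through a transition state in which the reacting atoms form a ring of four atoms.

What differs? One group, and it sits directly on C9, an atom that loses a bond. In one member it is the 2-aminovinyl (trans) group, whose carbon-carbon double bond is joined to C9 and carries the amino group at its other end. In the other it is the 1,1-diaminopropyl group, with a saturated carbon on C9 that bears two amino groups and an ethyl group.

What should such a change do? The forecaster reasoned that the nitrogen lone pair of the 2-aminovinyl (trans) group would push density through the double bond into the forming carbon-oxygen double bond. It reasoned that the reactant, with a saturated C9, would lack this help. The forecaster expected the same push to make H9 more hydridic and to ease its pairing with H2. The forecaster expected no such conjugation from the two amino groups of the 1,1-diaminopropyl member. It thought they would make H9 less hydridic and offer little help. The forecaster concluded that the 2-aminovinyl (trans) member would have the lower barrier, and it guessed a figure for the gap.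

Energies are given in electronic energy at ωB97M-V/def2-TZVP//B3LYP-D3(BJ)/def2-SVP in the gas phase, unless something else is named, and a barrier is counted from the minimum at the reactant end of the path. The blind forecast that the 2-aminovinyl (trans) member would have the lower barrier holds: the barrier in electronic energy above the minimum at the reactant end of the path at ωB97M-V/def2-TZVP//B3LYP-D3(BJ)/def2-SVP in the gas phase for the 1,1-diaminopropyl member, 80.4 kcal/mol, is higher than that for the 2-aminovinyl (trans) member, 68.0 kcal/mol. On the size of the gap, the blind forecast of 4.0 kcal/mol for the gap by which the 2-aminovinyl (trans) member would lie below the other, both barriers taken in electronic energy above the minimum at the reactant end of the path at ωB97M-V/def2-TZVP//B3LYP-D3(BJ)/def2-SVP in the gas phase, came out 8.4 kcal/mol too small. In the calculation, the barrier in electronic energy above the minimum at the reactant end of the path at ωB97M-V/def2-TZVP//B3LYP-D3(BJ)/def2-SVP in the gas phase of the 1,1-diaminopropyl member lies 12.4 kcal/mol above that of the 2-aminovinyl (trans) member.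

Now look at each transition state. The charges are IAO charges and the bond orders are of Wiberg's kind, in the IAO basis, at B3LYP-D3(BJ)/def2-SVP. The group stands on C9, and the bond to ask about is C9-H9. C9-H9 at the transition state of the 1,1-diaminopropyl member, 1.54 Å, is shorter than that bond at the transition state of the 2-aminovinyl (trans) member, 1.89 Å. And O2-H2, the other bond that breaks? O2-H2 at the transition state of the 2-aminovinyl (trans) member, 1.13 Å, is shorter than that bond at the transition state of the 1,1-diaminopropyl member, 1.31 Å. And the new bond, H2-H9? H2-H9 at the transition state of the 2-aminovinyl (trans) member, 1.22 Å, is longer than that bond at the transition state of the 1,1-diaminopropyl member, 1.04 Å.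

How far has each bond come within its own member? At the transition state of the 2-aminovinyl (trans) member, H2-H9 is less advanced than C9-H9, and at the transition state of the 2-aminovinyl (trans) member, O2-H2 is less advanced than C9-H9. Turning to the other member, at the transition state of the 1,1-diaminopropyl member, H2-H9 is less advanced than C9-H9, and at the transition state of the 1,1-diaminopropyl member, H2-H9 is less advanced than O2-H2. For its two breaking bonds, O2-H2 and C9-H9 are about equally far along at the transition state of the 1,1-diaminopropyl member. Where on the path do you stand? The transition state is central in both members.

What about the charges on the two hydrogens? The charge on H9 at the transition state of the 1,1-diaminopropyl member, -0.14 e, is more positive than that at the transition state of the 2-aminovinyl (trans) member, -0.41 e, and the charge on H2 at the transition state of the 1,1-diaminopropyl member, 0.32 e, is more positive than that at the transition state of the 2-aminovinyl (trans) member, 0.28 e. And on C9? The charge on C9 at the transition state of the 1,1-diaminopropyl member, 0.49 e, is more negative than that at the transition state of the 2-aminovinyl (trans) member, 0.54 e. Where does the step end? The reaction energy in electronic energy between the minima at the two ends of the path at ωB97M-V/def2-TZVP//B3LYP-D3(BJ)/def2-SVP in the gas phase for the 2-aminovinyl (trans) member, -4.6 kcal/mol, is lower than that for the 1,1-diaminopropyl member, 9.9 kcal/mol.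

And the O2-H2 distance at the transition state: does it go along with the barrier in this pair? In this pair the lower barrier in electronic energy above the minimum at the reactant end of the path at ωB97M-V/def2-TZVP//B3LYP-D3(BJ)/def2-SVP in the gas phase goes with the shorter O2-H2 distance at the transition state.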